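The forecaster thought, on seeing the two structures, of a group transfer inside one molecule. Let us put the structures on the board ourselves. The reactant is `[H]/[N:9]=[CH:6]/CC(=C)[CH:8]([NH2:7])[CH2:4]C` and the product is `[H]/[N:7]=[CH:8]/C(=C)C[CH:6]([NH2:9])[CH2:4]C`. In the reactant the methylene carbon C4 of the ethyl group is bonded to C8, the carbon that bears the amino nitrogen N7, and H7 is one of the hydrogens on N7. At the other side of the chain we have the imine, C6 doubly bonded to N9. In the product C4 is bonded to C6, the former H7 is bonded to N9, and the imine is now drawn between C8 and N7. We read off four bonds. C6-C4 forms. N9-H7 forms. C4-C8 breaks. N7-H7 breaks. Alongside these, C8-N7 rises to a double bond and C6-N9 drops to a single bond. The six reacting atoms close a ring of six at the saddle point.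

Now the reasoning of the forecaster, before any number. The forecaster pictured the lone pair on the amine nitrogen pushing out the alkyl group, while it pictured the imine carbon accepting that group and the imine nitrogen taking up the hydrogen. The forecaster reasoned that the chain would have to bend to bring the migrating carbon between its two partner carbons, with the hydrogen expected to bridge the two nitrogens. The forecaster judged an alkyl group to be a poor migrating group beside hydrogen. It reasoned that the breaking carbon-carbon bond should be strong and, mistakenly, that the methylene group on the central carbon would give no conjugative help (its double bond in fact makes C4-C8 allylic and is conjugated with the new imine in the product). From this the forecaster concluded that the barrier should be high. The forecaster argued that both sides would carry one imine and one primary amine, so it expected the two sides to be close in energy. With that balance the forecaster expected a central transition state, with the new carbon-carbon bond and the new bond from nitrogen to hydrogen each expected to be partly made.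

Next we turn to the calculation, geometry before energy. The saddle point shows lengths of 2.28 Å for C6-C4 and 1.54 Å for N9-H7 and 2.69 Å for C4-C8 and 1.11 Å for N7-H7 at the transition state. For the electronic side we need a convention: by bond order is meant the Wiberg bond order in the IAO basis, by charge the IAO charge, at B3LYP-D3(BJ)/def2-SVP on the data set's geometries. On the carbon shift: C4-C8 has made 80% of its change in bond order at the transition state, and C6-C4 has made 39% of its change in bond order. On the hydrogen shift: N7-H7 has made 30% of its change in bond order, and N9-H7 has made 27% of its change in bond order. On the two breaking bonds: C4-C8 is further along than N7-H7 at the transition state. The two carbon-nitrogen bonds of the ring come out as C8-N7 with a bond order of 1.50 at the transition state and C6-N9 with a bond order of 1.56. The migrating carbon carries -0.39 e on C4, and the hydrogen between the nitrogens carries 0.26 e on H7. For the four bonds as a group: on average the four forming and breaking bonds stand at 44% of their change in bond order.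

Then we ask how high the saddle point stands. A word on conventions: unless something else is named, an energy here is an electronic energy at B3LYP-D3/TZVP in the gas phase, and a barrier is counted from the reactant as the data set optimised it on its own. Bond orders and charges are ours, at B3LYP-D3(BJ)/def2-SVP on the geometries of the RGD1 data set; the energies are that set's own, at B3LYP-D3/TZVP; the set assigned the saddle point to this reaction with a trained classifier, and it reports no path followed from it at a DFT level. The calculation gives a barrier in electronic energy at B3LYP-D3/TZVP in the gas phase (above the reactant as the data set optimised it on its own) that comes to 67.7 kcal/mol. Between the two sides it gives a reaction energy in electronic energy at B3LYP-D3/TZVP in the gas phase (between the molecules of the two sides, each as the data set optimised it on its own) that comes to -4.5 kcal/mol. For the way back it gives a reverse barrier of 72.2 kcal/mol in electronic energy at B3LYP-D3/TZVP in the gas phase (above the product as the data set optimised it on its own).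

We go through the verdicts item by item. On the look of the saddle point: the blind forecast that the transition state would be central holds: the transition state is central. On the new carbon-carbon bond: the blind forecast of 2.20 Å for C6-C4 at the transition state is 0.08 Å shorter than the calculated value and counts as a hit. On the new bond to hydrogen: the forecast of 1.30 Å for N9-H7 is 0.24 Å shorter than the calculated value. On the height: the blind forecast of 60.0 kcal/mol for the barrier in electronic energy at B3LYP-D3/TZVP in the gas phase (above the reactant as the data set optimised it on its own) lies 7.7 kcal/mol under the calculated value.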